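Picture what the forecaster had on the desk: the drawn structures, the list of bonds that change, and the question. It had no energy, no optimised geometry, no frequency. Here is the reaction as drawn: `CC[C@H:5]([CH:7]=[CH2:9])[O:6][C:1](C)=[CH2:4]>>CC/[CH:5]=[CH:7]\[CH2:9][CH2:4][C:1](C)=[O:6]`. You can read the event off the labels. O6-C5 breaks, C4-C9 forms. C1 carries a methyl group and C5 carries an ethyl group. In the product the double bond between C5 and C7 is drawn cis.

How did the forecast run from there? The forecaster pictured a six-membered, chair-like ring of the reacting atoms, with no intermediate. It reasoned that the methyl group on C1 should take something off the barrier. The forecaster argued that the ethyl group on C5 should support positive character at that carbon, and that the carbon-oxygen bond would therefore be stretched somewhat further at the saddle point. The forecaster thought the cis product would require a pseudoaxial ethyl group, and that this penalty would give back what the methyl group removed. The barrier was thus expected to lie close to that of the unsubstituted parent. The forming carbon-carbon bond was expected to be long. Both changing bonds were expected to stand near the middle of their change, so the forecaster judged the transition state to be central.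

Now to the calculation, geometry first. What does the saddle point look like? The reacting atoms form a ring of six atoms in a chair, and the optimised structure carries a single imaginary frequency of 423i cm-1. Along the forming bond you find C4-C9 at 2.36 Å at the transition state, on the way to C4-C9 at 1.55 Å at the product end of the path. On that distance, the blind forecast of 2.25 Å for C4-C9 at the transition state was 0.11 Å too short, which counts as a hit. The breaking bond starts with O6-C5 at 1.43 Å at the reactant end of the path and shows O6-C5 at 1.93 Å at the transition state. The forecast of 2.00 Å for O6-C5 was 0.07 Å too long, which counts as a hit.

How far have the two bonds come? A word on terms: by bond order is meant the Wiberg bond order in the IAO basis, by charge the IAO charge, at B3LYP-D3(BJ)/def2-SVP. Counted that way, C4-C9 has covered 31% of the way to its product bond order at the transition state, and O6-C5 has covered 54% of the way to its product bond order. Computed over the pair, on average the two forming and breaking bonds stand at 43% of their change in bond order. As for where the saddle point lies, the blind forecast that the transition state would be central holds: the saddle point is central.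

That leaves the height. Note the convention: energies are given in electronic energy at ωB97X-D/def2-SVP//B3LYP-D3(BJ)/def2-SVP in the gas phase, unless something else is named, and a barrier is counted from the reactant at its lowest located minimum. The geometry's own functional yields a 28.6 kcal/mol barrier in electronic energy above the reactant at its lowest located minimum at B3LYP-D3(BJ)/def2-SVP in the gas phase. With the bigger basis set you get a 34.1 kcal/mol barrier in electronic energy above the reactant at its lowest located minimum at ωB97X-D/def2-TZVP//B3LYP-D3(BJ)/def2-SVP in the gas phase. The reference value is a 35.2 kcal/mol barrier in electronic energy above the reactant at its lowest located minimum at ωB97X-D/def2-SVP//B3LYP-D3(BJ)/def2-SVP in the gas phase. Set against this number, the blind forecast of 29.5 kcal/mol for the barrier in electronic energy above the reactant at its lowest located minimum at ωB97X-D/def2-SVP//B3LYP-D3(BJ)/def2-SVP in the gas phase was 5.7 kcal/mol too low.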